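`C/[CH:9]=[S+:2]/[O-:5].C[C:7]#[C:8]c1ccoc1>>C[C@H:9]1[S:2][O:5][C:8](c2ccoc2)=[C:7]1C`

`N#CC/[CH:9]=[S+:2]/[O-:5].C[C:7]#[C:8]c1ccoc1>>C[C:7]1=[C:8](c2ccoc2)[O:5][S:2][C@H:9]1CC#N`

The two reactions shown share their class: either one, taken from left to right as drawn, is a 1,3-dipolar cycloaddition of a sulfine (a thiocarbonyl oxide) to an alkyne.

Both reactions take the same alkyne on the left-hand side, with a methyl group on C7 and a furan ring on C8, and both end in the same kind of five-membered ring on the right-hand side. Read plainly, the left-hand side of each is two separate molecules: that alkyne and a sulfine, whose carbon C9 is double-bonded to S2, with a positive charge on S2 and a negative charge on O5. The right-hand side of each is one neutral molecule, with a ring made of C9, S2, O5, C8 and C7. Two bonds are new there: C9-C7 and O5-C8. No two atoms come apart. C9-S2, double on the left, drops to a single bond, and C7-C8, triple on the left, is a double bond on the right. The formal charges on S2 and O5 are gone. The one group changed is the substituent on C9: the methyl member has a methyl group there, the cyanomethyl member a cyanomethyl group. On both sides that group stands directly on C9, an atom whose bonds change; in the cyanomethyl member its methylene carbon is the attached atom, and the cyano group lies one carbon further off.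

Lower means more negative or less positive, and a lower member is named only where the two differ by more than 1.0 kcal/mol; the reaction energies compared are electronic ones, from the single level B3LYP-D3(BJ)/def2-SVP; reactants and products keep their gas-phase structures, and the solvent model is applied to these in a single-point calculation; both reaction energies are defined alike: the difference between the separate, relaxed molecules of the two sides, with the left-hand side subtracted.

The methyl member's reaction energy in the gas phase amounts to -60.8 kcal/mol, the cyanomethyl member's to -65.5 kcal/mol: the cyanomethyl member is lower in reaction energy by 4.7 kcal/mol.

For the reaction energy in a conductor-like polarizable continuum model of toluene the calculation returns -58.2 kcal/mol for the methyl member and -62.6 kcal/mol for the cyanomethyl member; the difference comes to 4.4 kcal/mol, and the lower value belongs to the cyanomethyl member.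

The difference, the cyanomethyl member's reaction energy less the methyl member's, is what a formal exchange would cost or give: the cyanomethyl member's reaction forwards together with the methyl member's backwards.

The methyl member's reaction energy shifts by +2.6 kcal/mol between the gas phase and the conductor-like model of toluene; the cyanomethyl member's shifts by +2.9 kcal/mol; the difference reads -4.7 kcal/mol in the gas phase and -4.4 kcal/mol in the conductor-like model of toluene and so changes by 0.3 kcal/mol.

The count for this class covers 566 pairs built from 461 reactions: 0.3 kcal/mol is the median size of a difference's change, 2.5 kcal/mol that of a reaction energy's shift; in eight pairs out of ten the change is 0.5 kcal/mol or less; a lower member can be named in the gas phase in 435 pairs: in the conductor-like model of toluene the same member is lower in 422, the other in none, and the call is too close in 13; this pair is part of that count.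

If the pair is a new one of this class, estimate the difference in the conductor-like model of toluene by the one in the gas phase; eight times out of ten the two lie within 0.5 kcal/mol; the lower member stays the lower in 422 of 435 pairs that can be ranked; for a single reaction energy the median shift is 2.5 kcal/mol, two times the difference's 0.3 kcal/mol or more; whether the continuum model is right in itself, these counts do not say.

Held against that rule, this pair's difference changes by 0.3 kcal/mol, within the rule's 0.5 kcal/mol; the ranking is the same both times: the cyanomethyl member lies lower in the gas phase and in the conductor-like model of toluene.

How often such an estimate holds was counted on some computed cases of the class; for further cases it may hold less often.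

The def2-SVP basis is too small for the bonds of oxidised sulfur. With the geometries unchanged, a better level, ωB97M-V/def2-TZVP, gives gas-phase reaction energies of -49.5 kcal/mol for the methyl member and -54.1 kcal/mol for the cyanomethyl member.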